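Let us start with what is drawn on the board. The reactant is `C[Si:2](C)(C)[CH2:8][C:5](c1ccco1)=[O:1]`. Silicon Si2 carries three methyl groups and the methylene carbon C8. C8 is joined to the carbonyl carbon C5, and C5 bears the oxygen O1 and a furan ring of five atoms. The product is `C[Si:2](C)(C)[O:1][C:5](c1ccco1)=[CH2:8]`: the same silyl group now sits on oxygen, and C8 has become a terminal methylene end. Reading one drawing against the other, Si2-O1 forms and Si2-C8 breaks. Alongside, C8-C5 rises to a double bond and C5-O1 drops to a single bond.

What would we say with the drawings alone? We have a blind forecast to lean on. The forecaster pictured silicon, C8, C5 and O1 all bonded or partly bonded at once. It reasoned that silicon takes on a further neighbour readily, so that the carbonyl oxygen should begin to bind to silicon while the link to carbon is still there. The silicon-carbon bond was expected to lengthen and let go only afterwards. The forecaster thought that both changes would still belong to a single passage over one saddle point, with no intermediate on the way. It argued that the pull toward the product and the cost of rearranging the pi system should leave the saddle point near the middle of the bond changes. For the height, the forecaster reasoned that silyl shifts of this four-centre kind usually need strong heating, and it guessed a barrier to suit.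

Now we walk the path. Two conventions before anything else: charges are IAO charges and bond orders are Wiberg bond orders in the IAO basis, and what follows is electronic energy at B3LYP-D3(BJ)/def2-SVP in the gas phase wherever nothing else is named, with each barrier counted from the minimum at the reactant end of the path.

We look at where silicon stands relative to its two partners at the reactant end of the bond changes: at 1% of the stretch of the path in which the bonds change the electronic energy at B3LYP-D3(BJ)/def2-SVP in the gas phase is 15.0 kcal/mol above the minimum at the reactant end of the path, with Si2-O1 at 2.48 Å (bond order 0.08), Si2-C8 at 1.95 Å (0.78).

From here we keep our eyes on the same two distances and ask where the top is. In the calculation the transition state comes at 55% of the stretch of the path in which the bonds change. Regarding that position, the blind forecast that the transition state would be central holds: judged by how far the bond changes have come, the transition state is central. The two bonds to silicon can be compared right at the top: at the transition state, Si2-C8 and Si2-O1 are about equally far along. Each bond also has its own midpoint along the path: Si2-O1 reaches half of its change at 52% of the stretch of the path in which the bonds change, and Si2-C8 reaches half of its change at 52% of that stretch. As for the sequence, the blind forecast that Si2-O1 would change before Si2-C8 along the path stays open: the calculation does not settle it.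

How high is the top? The path itself shows a barrier in electronic energy above the minimum at the reactant end of the path at B3LYP-D3(BJ)/def2-SVP in the gas phase that comes to 34.8 kcal/mol. A single-point energy on the same geometries yields a barrier in electronic energy above the minimum at the reactant end of the path at ωB97M-V/def2-TZVP//B3LYP-D3(BJ)/def2-SVP in the gas phase that comes to 31.4 kcal/mol. The blind forecast of 30.0 kcal/mol for the barrier in electronic energy above the minimum at the reactant end of the path at B3LYP-D3(BJ)/def2-SVP in the gas phase came out 4.8 kcal/mol too low.

What remains is the course of the whole passage and its far end. On the number of stages, the blind forecast that the path would run in one stage holds: along the path the bonds change in one stage. Finally we look at silicon and its two partners at the product end of the bond changes: at 100% of the stretch of the path in which the bonds change the electronic energy at B3LYP-D3(BJ)/def2-SVP in the gas phase is 14.8 kcal/mol above the minimum at the reactant end of the path, with Si2-O1 at 1.76 Å (bond order 0.68), Si2-C8 at 2.79 Å (0.03).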